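`Fc1ccccc1[C:2]#[N+:7][S-:5].COC[C:4]#[CH:8]>>COC[c:4]1[s:5][n:7][c:2](-c2ccccc2F)[cH:8]1`

`Fc1ccccc1[C:2]#[N+:7][S-:5].c1csc([C:4]#[CH:8])c1>>Fc1ccccc1-[c:2]1[n:7][s:5][c:4](-c2cccs2)[cH:8]1`

The two reactions drawn here belong to one class: read from left to right, each is a 1,3-dipolar cycloaddition of a nitrile sulfide to an alkyne.

A single group separates the two structures, and it sits on C4 of the alkyne: the methoxymethyl member carries a methoxymethyl group there, and the 2-thienyl member carries a 2-thienyl group. C4 is itself a reacting atom, one that gains a bond, which places the varied group directly on the reaction centre. In the methoxymethyl member, C4 is joined to a methylene carbon, which leads through an oxygen atom to a methyl group. In the 2-thienyl member, C4 is joined straight to a carbon of a five-membered thiophene ring, the ring carbon next to the ring sulfur. The other end of the alkyne, C8, is a terminal carbon bearing hydrogen in both members, and C8-C4 is drawn as a triple bond. The nitrile sulfide is the same molecule in both: a phenyl ring with a fluorine atom ortho to the point of attachment sits on C2, C2-N7 is drawn as a triple bond, and N7 is bonded to S5, with the formal positive charge on N7 and the formal negative charge on S5. Two bonds form, C2-C8 and S5-C4, and none is drawn as breaking. Each product is an isothiazole, a five-membered aromatic ring running S5, N7, C2, C8, C4. The fluorinated phenyl ring stays on C2, C8 keeps its hydrogen, and the varied group stays on C4, next to the ring sulfur S5.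

All barriers here come from one level, B3LYP-D3(BJ)/def2-SVP, in the gas phase; both kinds of energy are computed on one set of geometries, optimised at B3LYP-D3(BJ)/def2-SVP, with the harmonic frequencies from there; at 1.0 kcal/mol or less a gap counts as too close to call; a barrier means, for both members, the height above the separated molecules; the free energies are for 298.15 K, each molecule taken as an ideal gas at 1 atm; the free energy, unlike the electronic energy, counts that two separate molecules give up free motion to reach one saddle point. In electronic energy one finds a barrier of 5.5 kcal/mol for the methoxymethyl member and of 7.1 kcal/mol for the 2-thienyl member; the methoxymethyl member's is the lower by 1.6 kcal/mol. In free energy the barrier is 18.0 kcal/mol for the methoxymethyl member and 19.1 kcal/mol for the 2-thienyl member: the two lie 1.1 kcal/mol apart, and the methoxymethyl member has the lower barrier. The barriers move by +12.5 kcal/mol for the methoxymethyl member and by +12.0 kcal/mol for the 2-thienyl member between electronic energy and free energy; taken as the 2-thienyl member's barrier less the methoxymethyl member's, the gap is +1.6 kcal/mol in electronic energy and +1.1 kcal/mol in free energy, a move of 0.5 kcal/mol. With 312 pairs of 247 reactions of this class counted, a gap moves by 0.4 kcal/mol in the median where a barrier moves by 11.5 kcal/mol (sizes alone), and by 1.0 kcal/mol or less in eight pairs of ten; among the 99 pairs with a called gap in electronic energy the order is the same in free energy for 73, the other way round for none and too close to call for 26; this pair is among those counted. For a further pair of this class, the gap in free energy is usually found within 1.0 kcal/mol of the gap in electronic energy; against a gap's 0.4 kcal/mol, a barrier's own median move is 11.5 kcal/mol: twice as much or more; these numbers leave aside how near the harmonic treatment comes to the truth. This pair's own move of the gap, 0.5 kcal/mol, lies within the 1.0 kcal/mol that covers eight cases of ten; the methoxymethyl member has the lower barrier in electronic energy and in free energy alike: the order holds.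

How often such an estimate holds was counted on some computed cases of the class; for further cases it may hold less often.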